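Student: In this fragmentation, which bonds move at which point of the path, and how high is the climb?

Tutor: Start with what the drawing shows. The reactant is `[H]/N=C(/C)[C:4](=C)[CH2:2]/[C:9](=N/[H])[NH2:7]`. C2 is a methylene carbon that links two parts of the molecule. On one side it is bonded to C4, a carbon that carries a terminal methylene group through a double bond and, next to it, an imine carbon with a methyl group. On the other side it is bonded to C9, which carries an imine nitrogen and the amino nitrogen N7. The products are `N=[C:9]=[CH2:2]` and `[H]/N=C(/C)[C:4](=C)[NH2:7]`. Reading one against the other, the amino group moves across the methylene bridge: C4-N7 forms, C2-C4 breaks, and C9-N7 breaks. C2 and C9 leave as one fragment, in which C2-C9 rises to a double bond. The reacting atoms N7, C9, C2 and C4 close a ring of four atoms at the transition state.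

What would one expect from the structures alone? The forecaster reasoned that a four-centre rearrangement of this kind should be costly. It thought that the cost would be softened by a nucleophilic amino nitrogen, an electrophilic C4 next to the imine, and a stabilised departing fragment, but it was mistaken about C4, since the imine makes the terminal methylene carbon the electrophilic end of that alkene. The forecaster pictured the lone pair on N7 reaching for C4 at the outset. It expected C9-N7 to give way only once the new bond was largely in place, so that the path would run in two stages through one saddle point. The forecaster judged that bond making and bond breaking would be roughly balanced at the saddle point, and it therefore expected a central transition state.

Now follow the path itself. Two conventions are needed before any number. For the energies, the level is B3LYP-D3(BJ)/def2-SVP in the gas phase and the energies are given in electronic energy, unless something else is named; a barrier is counted from the minimum at the reactant end of the path. For the bonds, the bond orders are of Wiberg's kind, in the IAO basis and the charges are IAO charges.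

Look at the four-atom array where the stretch opens, and in particular at the distance between N7 and C4: at 1% of the stretch of the path in which the bonds change the electronic energy at B3LYP-D3(BJ)/def2-SVP in the gas phase is 34.2 kcal/mol above the minimum at the reactant end of the path, with C4-N7 at 2.17 Å (bond order 0.07), C2-C4 at 1.57 Å (0.98), C9-N7 at 1.40 Å (1.09).

Where does the top of the path lie? The transition state comes at 36% of the stretch of the path in which the bonds change. The four-membered array there costs a barrier in electronic energy above the minimum at the reactant end of the path at B3LYP-D3(BJ)/def2-SVP in the gas phase that comes to 92.8 kcal/mol. With the second functional on the same geometries the calculation finds a barrier in electronic energy above the minimum at the reactant end of the path at ωB97M-V/def2-TZVP//B3LYP-D3(BJ)/def2-SVP in the gas phase that comes to 93.7 kcal/mol. On the height, then: the blind forecast of 45.0 kcal/mol for the barrier in electronic energy above the minimum at the reactant end of the path at B3LYP-D3(BJ)/def2-SVP in the gas phase was 47.8 kcal/mol too low.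

Past the saddle point, the thing to look at is how the two old bonds of the array stand beside the new one. In the middle of the stretch, at 50% of the stretch of the path in which the bonds change the electronic energy at B3LYP-D3(BJ)/def2-SVP in the gas phase is 84.3 kcal/mol above the minimum at the reactant end of the path, with C4-N7 at 1.51 Å (bond order 0.90), C2-C4 at 2.21 Å (0.23), C9-N7 at 1.58 Å (0.75).

Do the bonds change one after the other? Each has its own midpoint on the path. C4-N7 is half changed at 30% of the stretch of the path in which the bonds change. For the bond that links N7 to its old carbon, C9-N7 is half changed at 73% of that stretch. As for the carbon-carbon bond of the bridge, along the path C2-C4 changes before C9-N7.

That leaves three verdicts. Concerning the sequence of the two bonds to nitrogen, the blind forecast that C4-N7 would change before C9-N7 along the path holds: along the path C9-N7 lags behind C4-N7. The forecast that the path would run in two stages holds: the path runs in two stages through a single transition state, with no minimum between them. And for the place of the saddle point, the forecast that the transition state would be central holds: judged by how far the bond changes have come, the transition state is central.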